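Let us start with what the drawing tells us. Our reactant is `C=C[C:7]12[N:1]=[C:2](O)[C:4]1(N)[NH:9]2`. C7 carries a vinyl group and is bonded to N1, to C4 and to N9. C4 carries an amino group and is bonded to C2, to C7 and to N9. C2 carries a hydroxyl group and is drawn with a double bond to N1. So we have two small rings sharing the C4-C7 bond: a four-membered ring made of C7, N1, C2 and C4, and a three-membered ring made of C7, C4 and N9, where N9 still holds its hydrogen.

The product is `C=C[c:7]1[n:1][c:2](O)[c:4](N)[nH:9]1`, a single five-membered ring running C7, N1, C2, C4, N9. The same five atoms, the same substituents on the same carbons. Reading one drawing against the other, the shared bond C4-C7 breaks, and that is the only bond as drawn that is made or lost. The remaining ring bonds are redrawn as a delocalised set, and we leave them at that.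

Now we need energies, so we fix the convention: unless something else is named, an energy here is an electronic energy at B3LYP-D3(BJ)/def2-SVP in the gas phase, and a barrier is counted from the minimum at the reactant end of the path. The saddle point and the minima on both sides were optimised there, and the other levels are single points on those structures.

What do we want to know? How high is the barrier for opening C4-C7 at the geometry's own level? What does each of the other levels make of it? And how much energy separates the two ends of the path?

We take the barriers before anything else. For the opening of the bicycle, keeping the structures of the saddle point and of the minima on both sides as B3LYP-D3(BJ)/def2-SVP gave them, the barrier in electronic energy above the minimum at the reactant end of the path in the gas phase is 15.7 kcal/mol at B3LYP-D3(BJ)/def2-SVP, 17.1 kcal/mol at B3LYP/def2-SVP, 22.9 kcal/mol at M06-2X/def2-TZVP and 22.7 kcal/mol at ωB97M-V/def2-TZVP.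

Next, the two ends of the path. At the geometry's own level we find a reaction energy in electronic energy between the minima at the two ends of the path at B3LYP-D3(BJ)/def2-SVP in the gas phase that comes to -77.2 kcal/mol. The next level on our list gives a reaction energy in electronic energy between the minima at the two ends of the path at B3LYP/def2-SVP//B3LYP-D3(BJ)/def2-SVP in the gas phase that comes to -77.5 kcal/mol. Moving along our list, we have a reaction energy in electronic energy between the minima at the two ends of the path at M06-2X/def2-TZVP//B3LYP-D3(BJ)/def2-SVP in the gas phase that comes to -70.8 kcal/mol. The remaining level yields a reaction energy in electronic energy between the minima at the two ends of the path at ωB97M-V/def2-TZVP//B3LYP-D3(BJ)/def2-SVP in the gas phase that comes to -69.2 kcal/mol.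

Now the shifts of the barrier, in the same order of levels. To begin, going from B3LYP-D3(BJ)/def2-SVP to B3LYP/def2-SVP//B3LYP-D3(BJ)/def2-SVP, in electronic energy in the gas phase, raises the barrier, counted from the minimum at the reactant end of the path, by 1.3 kcal/mol. Then, going from B3LYP-D3(BJ)/def2-SVP to M06-2X/def2-TZVP//B3LYP-D3(BJ)/def2-SVP, in electronic energy in the gas phase, raises the barrier, counted from the minimum at the reactant end of the path, by 7.2 kcal/mol. And to finish the board, going from B3LYP-D3(BJ)/def2-SVP to ωB97M-V/def2-TZVP//B3LYP-D3(BJ)/def2-SVP, in electronic energy in the gas phase, raises the barrier, counted from the minimum at the reactant end of the path, by 7.0 kcal/mol.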